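Two bonds have to break in `C[C@H:1]1[C:8](=[O:7])[CH2:6][CH:3]=[C:5]1c1cccc(C#N)c1>>C/[CH:1]=[C:5](/c1cccc(C#N)c1)[CH:3]=[CH2:6].[C-:8]#[O+:7]`: C1-C8 and C6-C8, the pair that holds the carbonyl carbon C8 in its ring. As drawn, from left to right, this step is a cheletropic loss of carbon monoxide from a cyclic ketone to a diene.

Note to self: read the ketone round its five-membered ring, C1, then C8, C6, C3, C5, and back to C1. C8 is the carbonyl carbon, with O7 on it and nothing else beyond its two ring bonds. C1 and C6 are the two ring carbons flanking it. C3 and C5 are the ring's alkene carbons.

As drawn, no new bond forms between atoms that were apart. Everything else on the list is a change of order between atoms already joined. C1-C5 rises to a double bond. C3-C6 rises to a double bond. C5-C3 drops to a single bond. So the ring's one double bond gives way to two double bonds, one on each side of it, along the open chain C1, C5, C3, C6. C8-O7 is drawn double in the ketone and triple in carbon monoxide, where C8 carries the formal minus charge and O7 the formal plus charge.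

Now the groups on the reacting atoms. C1 carries a methyl group and one hydrogen, and it is drawn as a stereocentre in the ketone; in the diene it is an alkene carbon with that same methyl group and hydrogen. C5 carries the aryl group on both sides of the arrow: a phenyl ring with a cyano group at a meta position. The cyano group hangs on that ring and appears nowhere in the list of bond changes. C3 has one hydrogen throughout. C6 is a methylene in the ketone and the unsubstituted methylene end of the diene.

So the two carbons that part from C8 differ as drawn: C1 is branched, with its methyl group, and sits next to the aryl-bearing C5, while C6 is an unbranched methylene next to C3. The diene ends up with the aryl group on the inner carbon C5 and the methyl group on the terminal carbon C1. One molecule goes in and two come out: the diene and carbon monoxide.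

How far a bond has come means the share that it has made of its change in Wiberg bond order between the path's two ends; energies are electronic, at B3LYP-D3(BJ)/def2-SVP, in the gas phase, counted from the minimum at the reactant end of the path. The step has a barrier of 57.4 kcal/mol and a reaction energy of +30.6 kcal/mol. The saddle point has C1-C8 at 2.02 Å (bond order 0.45) and C6-C8 at 2.27 Å (bond order 0.33). On the mean the two breaking bonds have come 60% of their way at the saddle point; the 333 steps of its class computed alike show a median of 58%, eight of ten between 56% and 60%: this step lies at the upper edge of that span, within a point of its end. Up to a reaction energy of +28.4 kcal/mol, their median, these steps make up the less uphill half, with saddle points at a median of 57%; the other half at 58%: within a point of each other: in this class the two halves do not part; this step is of the more uphill half. Its class beside two others computed alike, in the order of their median reaction energies; each gives that median and the median of how far the bonds have come at the saddle points: 118 steps of the kind a 1,3-dipolar cycloaddition of a nitrile oxide to an alkyne: -76.2 kcal/mol, 18%; 657 steps of the kind a 1,3-dipolar cycloaddition of a diazo compound to an alkene: -23.3 kcal/mol, 34%; this step's own class, 333 steps: +28.4 kcal/mol, 58%. In this step's class the bonds have come within 2 points of the class's median in eight of ten or more of the steps: so much to allow for on a next step of the class. At the more reliable ωB97M-V/def2-TZVP the median reaction energy for the 1,3-dipolar cycloaddition of a diazo compound to an alkene would be about -31 kcal/mol in place of -23.3 kcal/mol.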